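Let us put the two molecules on the board and look at what sits on the reacting atoms: `N#CC[N:3]=[N+:2]=[N-:7].c1cc([C:5]#[CH:4])ccn1>>N#CC[n:3]1[n:2][n:7][c:5](-c2ccncc2)[cH:4]1`. On the left, N3 carries a methylene group, and that methylene carries a cyano group. N3 is double-bonded to N2, which has a formal positive charge, and N2 is double-bonded to N7, which has a formal negative charge and no substituent. In the other molecule, C4 bears only its hydrogen, and C5 bears a pyridine ring, joined through the ring carbon opposite the ring nitrogen. On the right stands a five-membered ring with three adjacent nitrogens. N3 keeps its methylene, and C5 keeps the pyridine ring. Two new bonds close the ring, N3-C4 and N7-C5. As drawn, from left to right, this step is a 1,3-dipolar cycloaddition of an azide to an alkyne.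

We have one saddle point for this step and the minima on both sides of it, all optimised at B3LYP-D3(BJ)/def2-SVP in the gas phase. Every other level on the board is a single point on those same geometries. Three questions are open. How high is the barrier at each level? How far does the number differ from one level to the next? What is the reaction energy at each? Energies are given in electronic energy at B3LYP-D3(BJ)/def2-SVP in the gas phase and a barrier is counted from the separated molecules, unless something else is named.

Three other levels stand beside the geometry's own, and we take the shifts in turn. The first differs from the geometry's own level in both halves of its name. Set against B3LYP-D3(BJ)/def2-SVP, B3LYP/6-31G(d)//B3LYP-D3(BJ)/def2-SVP raises the barrier, counted from the separated molecules, by 4.5 kcal/mol; both barriers are in electronic energy in the gas phase. The second differs from it in the basis set alone. Set against B3LYP-D3(BJ)/def2-SVP, B3LYP-D3(BJ)/def2-TZVP//B3LYP-D3(BJ)/def2-SVP raises the barrier, counted from the separated molecules, by 3.5 kcal/mol; both barriers are in electronic energy in the gas phase. The third shares its basis set with the first of the three and carries another functional. Set against B3LYP-D3(BJ)/def2-SVP, M06-2X/6-31G(d)//B3LYP-D3(BJ)/def2-SVP raises the barrier, counted from the separated molecules, by 3.7 kcal/mol; both barriers are in electronic energy in the gas phase.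

Now the barriers themselves, in the same order, with the geometry's own level at the head of the list. Level after level on the same structures (the saddle point and the minima on both sides, from B3LYP-D3(BJ)/def2-SVP), the barrier in electronic energy above the separated molecules in the gas phase reads 14.1 kcal/mol at B3LYP-D3(BJ)/def2-SVP, 18.6 kcal/mol at B3LYP/6-31G(d), 17.6 kcal/mol at B3LYP-D3(BJ)/def2-TZVP and 17.8 kcal/mol at M06-2X/6-31G(d).

We turn to the other end of the path, the ring on the right against the two molecules on the left, and keep the same order of levels. The calculation arrives at a reaction energy that comes to -75.1 kcal/mol in electronic energy between the separate, relaxed molecules of the two sides at B3LYP-D3(BJ)/def2-SVP in the gas phase. Next stands a reaction energy that comes to -70.3 kcal/mol in electronic energy between the separate, relaxed molecules of the two sides at B3LYP/6-31G(d)//B3LYP-D3(BJ)/def2-SVP in the gas phase. After it we write a reaction energy that comes to -66.8 kcal/mol in electronic energy between the separate, relaxed molecules of the two sides at B3LYP-D3(BJ)/def2-TZVP//B3LYP-D3(BJ)/def2-SVP in the gas phase. The list closes with a reaction energy that comes to -79.7 kcal/mol in electronic energy between the separate, relaxed molecules of the two sides at M06-2X/6-31G(d)//B3LYP-D3(BJ)/def2-SVP in the gas phase.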